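At the reactant end of the path stand two molecules, and a sceptic takes neither on trust until each atom has been read off the drawing. The reaction as drawn is `O=C1CC/[N+:9](=[CH:1]/C2CC2)[N-:2]1.N#CC[N:7]=[CH2:8]>>N#CC[N:7]1[C@H:1](C2CC2)[N:9]2CCC(=O)[N:2]2[CH2:8]1`. As drawn, from left to right, this step is a 1,3-dipolar cycloaddition of an azomethine imine to an imine. In `O=C1CC/[N+:9](=[CH:1]/C2CC2)[N-:2]1` a five-membered ring holds a carbonyl carbon, two methylene carbons and two nitrogens, N2 and N9, bonded to each other. N9 carries the positive formal charge and a double bond out of the ring to C1, and C1 bears the cyclopropyl group. N2 carries the negative formal charge and is bonded to the carbonyl carbon. In `[CH2:8]=[N:7]CC#N` a double bond joins N7, which bears the cyanomethyl group, to C8, a methylene end.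

What must change between these structures and `N#CC[N:7]1[CH2:8][N:2]2C(=O)CC[N:9]2[C@H:1]1C1CC1`? C1-N7 forms, and N2-C8 forms. C1-N9 drops to a single bond, and N7-C8 drops to a single bond. The drawn product holds two five-membered rings that share a nitrogen-nitrogen bond, and the cyclopropyl and cyanomethyl groups are still there.

Distances and energies lie beyond any drawing, so they come from the calculation. Unless the sentence names something else, read every energy as electronic energy at B3LYP-D3(BJ)/def2-SVP in the gas phase and every barrier as measured from the complex of the two partners. By bond order is meant the Wiberg bond order in the IAO basis, by charge the IAO charge. How far apart do C1 and N7 stand at the start of the stretch, and N2 and C8? 2% of the way along the stretch of the path in which the bonds change, the electronic energy at B3LYP-D3(BJ)/def2-SVP in the gas phase lies 7.1 kcal/mol above the complex of the two partners; C1-N7 measures 2.86 Å (bond order 0.03), N2-C8 measures 2.53 Å (0.08).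

Where does the transition state lie on the path that joins C1 to N7 and N2 to C8? 62% of the stretch of the path in which the bonds change lies before the transition state. What do C1-N7 and N2-C8 show at that point? 62% of the way along the stretch of the path in which the bonds change, the electronic energy at B3LYP-D3(BJ)/def2-SVP in the gas phase lies 20.4 kcal/mol above the complex of the two partners; C1-N7 measures 2.03 Å (bond order 0.41), N2-C8 measures 1.98 Å (0.46). The transition state carries a 20.4 kcal/mol barrier above the complex of the two partners, in electronic energy at B3LYP-D3(BJ)/def2-SVP in the gas phase. Beside it stands a 20.8 kcal/mol barrier above the complex of the two partners, in electronic energy at ωB97M-V/def2-TZVP//B3LYP-D3(BJ)/def2-SVP in the gas phase.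

Do C1-N7 and N2-C8 change together or one after the other? Along the path N2-C8 and C1-N7 change together. Has either of these two bonds come further by the transition state? N2-C8 and C1-N7 are about equally far along at the transition state. And how far have the bond changes come there? Judged by how far the bond changes have come at the transition state, 45% on average (under 40% early, over 60% late), the transition state is central; the per cent of the stretch says where it lies on the way, which is another measure.

Onward, the path goes on beyond the point at 62% of the stretch of the path in which the bonds change: the energy there is still 33.6 kcal/mol above the minimum at the product end of the path. The calculation gives a -13.2 kcal/mol reaction energy between the minima at the two ends of the path, in electronic energy at B3LYP-D3(BJ)/def2-SVP in the gas phase.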